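The groups on the reacting carbons can be read straight off the drawing: `CC(=O)[C:9]#[N+:4][O-:8].COC(=O)[C:7]#[C:5]C(F)(F)F>>COC(=O)[c:7]1[c:9](C(C)=O)[n:4][o:8][c:5]1C(F)(F)F`. The step drawn here, read from left to right, is a 1,3-dipolar cycloaddition of a nitrile oxide to an alkyne. On the left stands `CC(=O)[C:9]#[N+:4][O-:8]`, with a chain of three reacting atoms, C9, N4 and O8. C9 carries an acetyl group, joined through its carbonyl carbon, and has a triple bond to N4. N4 bears a formal positive charge, and O8, at the end of the chain, bears a formal negative charge. The partner, `COC(=O)[C:7]#[C:5]C(F)(F)F`, has its triple bond between C7 and C5, and neither of these carbons carries a hydrogen. C7 holds a methyl ester, joined through the ester's carbonyl carbon. C5 holds a trifluoromethyl group, three fluorine atoms on a single carbon. Two bonds form, and the drawing says which ends meet. C9-C7 forms, linking the acetyl-bearing carbon to the ester-bearing carbon. O8-C5 forms, linking the oxygen end of the chain to the carbon with the trifluoromethyl group. C9-N4 drops to a double bond, and C7-C5 drops to a double bond. The nitrogen and the oxygen stay bonded to one another. The product, `COC(=O)[c:7]1[c:9](C(C)=O)[n:4][o:8][c:5]1C(F)(F)F`, is a neutral isoxazole: a new five-membered ring of C9, N4, O8, C5 and C7 with no formal charges. In it, C9 bears the acetyl group, C7 the ester and C5 the trifluoromethyl group, and the ring has no hydrogen on it. The geometries come from B3LYP-D3(BJ)/def2-SVP; the barriers, electronic energies in the gas phase, count from the separated molecules. The barrier of this step: 4.5 kcal/mol at B3LYP-D3(BJ)/def2-SVP; 8.2 kcal/mol at ωB97M-V/def2-TZVP; the move, +3.7 kcal/mol. Over 107 steps of the class, computed alike, that change has a median of +4.4 kcal/mol; its middle eight tenths run from +3.4 kcal/mol to +6.1 kcal/mol: this step lies inside that span. What to allow for on a next step of this class computed alike: 1.7 kcal/mol around the barrier at B3LYP-D3(BJ)/def2-SVP with the class's median added, as in eight of ten or more of these steps. Tried on this step: 8.9 kcal/mol expected, 8.2 kcal/mol found at ωB97M-V/def2-TZVP: off by 0.7 kcal/mol, inside the allowance.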